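`c1cc([C:8]2=[CH:5][C:2](=[O:6])[C:10](=[O:4])[O:1]2)co1`

The two bonds that have to break, O1-C10 and C10-C2, are read off the reaction `c1cc([C:8]2=[CH:5][C:2](=[O:6])[C:10](=[O:4])[O:1]2)co1>>c1cc([C:8]([CH:5]=[C:2]=[O:6])=[O:1])co1.[C-:10]#[O+:4]`. As drawn, from left to right, this step is a loss of carbon monoxide from a furan-2,3-dione to an alpha-oxoketene. The reactant is a five-membered ring of O1, C8, C5, C2 and C10. C10 stands between O1 and C2 and carries O4 as a carbonyl oxygen, and C2 carries O6 as the other carbonyl oxygen. C5 bears one hydrogen and is double-bonded to C8. C8 is bonded to O1 and bears a furan substituent, attached through a furan carbon that is not adjacent to the furan oxygen. Breaking O1-C10 and C10-C2 takes C10 and O4 out of the ring as `[C-:10]#[O+:4]`, with a formal negative charge on C10 and a formal positive charge on O4. C10-O4 rises to a triple bond. The other product, `[O:6]=[C:2]=[CH:5][C:8](=[O:1])c1ccoc1`, is an open chain with C2 as the central carbon of the ketene unit, between C5 and O6. O1-C8 rises to a double bond, which makes O1 a carbonyl oxygen on C8. C2-C5 rises to a double bond, and C5-C8 drops to a single bond. Every structure stays as optimised in the gas phase; a solvent model changes the energy alone; the zero of every barrier is the reactant at its lowest located minimum; one level serves throughout, B3LYP-D3(BJ)/def2-SVP, and the energies are electronic. For this step a barrier of 31.8 kcal/mol in a conductor-like polarizable continuum model of acetonitrile stands beside one of 33.0 kcal/mol in the SMD (solvation model based on density) continuum model of acetonitrile; that makes a shift of +1.2 kcal/mol. Taking the 368 counted steps of the class together, the barrier shifts by a median of +1.2 kcal/mol, in eight of ten steps by +0.9 kcal/mol to +1.5 kcal/mol; this step is one of the counted; it lies within that span. With a further step of the class in view, to get the barrier in the SMD model of acetonitrile, add 1.2 kcal/mol to the one in the conductor-like model of acetonitrile, the margin being 0.3 kcal/mol, the farthest that the span runs from its median; the margin is as wide as the shift scatters in the class and says nothing of a model's accuracy. Put to this step, the rule gives 31.8 kcal/mol plus 1.2 kcal/mol, or 33.0 kcal/mol: to the tenth the barrier computed in the SMD model of acetonitrile; without the 1.2 kcal/mol of the rule the gap is 1.2 kcal/mol.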